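`CC(=O)OC[CH2:1][C:4](=O)[N:8]=[N+:5]=[N-:6]>>CC(=O)OC[CH2:1][N:8]=[C:4]=O.[N:5]#[N:6]`

`C[Si](C)(C)O[CH2:1][C:4](=O)[N:8]=[N+:5]=[N-:6]>>C[Si](C)(C)O[CH2:1][N:8]=[C:4]=O.[N:5]#[N:6]`

Read from left to right, both reactions drawn here are of one class: each is a Curtius rearrangement.

The acetoxymethyl member and the trimethylsiloxy member share one working end: an acyl azide. A carbonyl carbon, C4, holds its oxygen, the methylene carbon C1 and the azide chain, which runs N8, N5, N6. The same bonds change in both reactions: C1-N8 forms, C1-C4 breaks and N8-N5 breaks. C4-N8 rises to a double bond, and N5-N6 rises to a triple bond. Each reaction gives two products. One is an isocyanate, with C1 now bound to N8 and the chain running N8, C4, oxygen. The other is a molecule of nitrogen gas, made of N5 and N6.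

The one thing changed from one reaction to the other is the group on C1. In the acetoxymethyl member, C1 carries an acetoxymethyl group: a methylene carbon bound through oxygen to an acetyl group. In the trimethylsiloxy member, C1 carries a trimethylsiloxy group: an oxygen bound directly to C1 and to a silicon with three methyl groups. In both, the group sits right on C1, an atom that gains one bond and loses another. No bond inside the group forms or breaks.

All barriers here come from one level, B3LYP-D3(BJ)/def2-SVP, in the gas phase; no structure is optimised anew for the other kind of energy: geometries and harmonic frequencies are those of B3LYP-D3(BJ)/def2-SVP; which barrier is the lower is said only for gaps over 1.0 kcal/mol; a barrier means, for both members, the height above the reactant at its lowest located minimum; zero-point-corrected means that the zero-point energy of the harmonic vibrations is added to the electronic energy.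

The barriers in electronic energy are 36.1 kcal/mol for the acetoxymethyl member and 33.6 kcal/mol for the trimethylsiloxy member: the two lie 2.5 kcal/mol apart, and the trimethylsiloxy member has the lower barrier.

In the zero-point-corrected energy one finds a barrier of 33.1 kcal/mol for the acetoxymethyl member and of 31.0 kcal/mol for the trimethylsiloxy member: the two lie 2.1 kcal/mol apart, and the trimethylsiloxy member has the lower barrier.

The change from electronic energy to the zero-point-corrected energy moves the acetoxymethyl member's barrier by -3.0 kcal/mol and the trimethylsiloxy member's by -2.6 kcal/mol: the gap (the trimethylsiloxy member's barrier less the acetoxymethyl member's) goes from -2.5 kcal/mol to -2.1 kcal/mol and so moves by 0.4 kcal/mol.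

Taking the counted pairs of the class together, 297 pairs of 203 reactions, barriers move by 3.0 kcal/mol in the median, gaps by 0.1 kcal/mol, each taken without its sign; in eight of ten pairs the gap moves by 0.2 kcal/mol at most; counted over the 146 pairs whose gap is called in electronic energy: the same order in the zero-point-corrected energy in 141, the other order in none, too close to call in 5; this pair is among those counted.

As for a further pair of this class, the gap in the zero-point-corrected energy is usually found within 0.2 kcal/mol of the gap in electronic energy; a barrier by itself moves by 3.0 kcal/mol in the median, at least twice as far as a gap (0.1 kcal/mol); what is counted is what the change of the kind of energy does to a pair's gap, not the error of the harmonic treatment.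

With 0.4 kcal/mol, the move of this pair's gap lies beyond the allowance of 0.2 kcal/mol; the trimethylsiloxy member has the lower barrier in electronic energy and in the zero-point-corrected energy alike: the order holds.

How often such an estimate holds was counted on some computed cases of the class; for further cases it may hold less often.

Outside that comparison, on the same geometries, the more reliable ωB97M-V/def2-TZVP gives electronic barriers of 28.1 kcal/mol for the acetoxymethyl member and 27.6 kcal/mol for the trimethylsiloxy member. By those values the two barriers are too close to rank. With zero-point energy, by the same corrections as above, they become 25.1 kcal/mol for the acetoxymethyl member and 25.0 kcal/mol for the trimethylsiloxy member, so there the two barriers are too close to rank.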